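Before any number is quoted, what do the drawn structures say? In `O=[C:3]=[CH:1]Br` the carbon C1 carries a bromine and a hydrogen, and its neighbour C3 is doubly bonded to oxygen as well as to C1. In `C[C:6]1=[CH:4]C1` the double bond C6-C4 lies inside a three-membered ring; C6 carries a methyl group, C4 a hydrogen, and both are tied to the same ring methylene.

The product `C[C@:6]12C[C@H:4]1[C@@H:1](Br)[C:3]2=O` tells which bonds are made. C1-C4 forms and C3-C6 forms, so a four-membered ring is drawn beside the three-membered one, and the two rings share C6 and C4. C1-C3 drops to a single bond, and C6-C4 drops to a single bond too. The carbonyl group stays on C3, the bromine on C1, the methyl group on C6.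

What has to be known next? How high is the saddle point above the two separate molecules, and how does that figure depend on the level named beside it? The saddle point and the minima on both sides were optimised at B3LYP-D3(BJ)/def2-SVP in the gas phase; every other level is a single point on those structures. A convention is needed before an energy appears: unless something else is named, an energy here is an electronic energy at B3LYP-D3(BJ)/def2-SVP in the gas phase, and a barrier is counted from the separated molecules.

At the geometry's own level the step has a barrier of 8.5 kcal/mol in electronic energy above the separated molecules at B3LYP-D3(BJ)/def2-SVP in the gas phase. What does the same pair of reactants and the same saddle point give elsewhere? One single-point evaluation yields a barrier of 12.8 kcal/mol in electronic energy above the separated molecules at B3LYP/6-31G(d)//B3LYP-D3(BJ)/def2-SVP in the gas phase. The other returns a barrier of 6.8 kcal/mol in electronic energy above the separated molecules at B3LYP-D3(BJ)/6-31G(d)//B3LYP-D3(BJ)/def2-SVP in the gas phase.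

How does the energy of the whole step come out? The calculation finds a reaction energy of -59.4 kcal/mol in electronic energy between the separate, relaxed molecules of the two sides at B3LYP-D3(BJ)/def2-SVP in the gas phase. The second level in the series has a reaction energy of -55.3 kcal/mol in electronic energy between the separate, relaxed molecules of the two sides at B3LYP/6-31G(d)//B3LYP-D3(BJ)/def2-SVP in the gas phase. The third has a reaction energy of -61.5 kcal/mol in electronic energy between the separate, relaxed molecules of the two sides at B3LYP-D3(BJ)/6-31G(d)//B3LYP-D3(BJ)/def2-SVP in the gas phase.

Which way, and by how much, does each single-point barrier differ from that of the geometry's own level? Taking the levels in the same order: in electronic energy in the gas phase, the change from B3LYP-D3(BJ)/def2-SVP to B3LYP/6-31G(d)//B3LYP-D3(BJ)/def2-SVP raises the barrier, counted from the separated molecules, by 4.3 kcal/mol. For the remaining level, in electronic energy in the gas phase, the change from B3LYP-D3(BJ)/def2-SVP to B3LYP-D3(BJ)/6-31G(d)//B3LYP-D3(BJ)/def2-SVP lowers the barrier, counted from the separated molecules, by 1.7 kcal/mol.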